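`C[N+:3](=[CH2:9])[N-:4]C(=O)C(F)(F)F.CCOC[C:6]#[CH:2]>>CCOC[C:6]1=[CH:2][N:4](C(=O)C(F)(F)F)[N:3](C)[CH2:9]1`

`C[N+:3](=[CH2:9])[N-:4]C(=O)C(F)(F)F.FC(F)(F)OC[C:6]#[CH:2]>>C[N:3]1[CH2:9][C:6](COC(F)(F)F)=[CH:2][N:4]1C(=O)C(F)(F)F`

The pair shown is made of two reactions of a single class: each time, from left to right as drawn, a 1,3-dipolar cycloaddition of an azomethine imine to an alkyne.

The single change between the two drawings is one group on a methylene carbon of the alkyne: ethoxy in the ethoxy member, trifluoromethoxy in the trifluoromethoxy member. On the left-hand side of each reaction stand two molecules. One is the azomethine imine, the same in both members: C9, a methylene carbon, is double-bonded to N3, which bears a methyl group and a formal positive charge, and N3 is bonded to N4, which bears a trifluoroacetyl group and a formal negative charge. The other is a terminal alkyne with a triple bond between C6 and C2; C2 carries a hydrogen, and C6 carries the methylene carbon that holds the changed group. On the right-hand side of each reaction stands a single molecule with a five-membered ring. The ring runs through C9, N3, N4, C2 and C6. Two bonds form, C9-C6 and N4-C2. C9-N3, double on the left-hand side, is single on the right-hand side; C6-C2, triple on the left-hand side, is double on the right-hand side. The formal charges on N3 and N4 are gone. On both sides the changed group stands on no atom whose bonds change: the methylene carbon lies between it and C6, on the alkyne at the left and on the ring at the right.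

A reaction energy is, for both members, the difference between the separate, relaxed molecules of the two sides, left-hand side subtracted from right-hand side; reaction energies are ranked with their signs, the more negative being the lower, and not ranked at 1.0 kcal/mol or less apart; what is compared throughout is the electronic reaction energy in the gas phase; structures are not part of the comparison: reactants and products are those optimised at B3LYP-D3(BJ)/def2-SVP for both levels.

The reaction energies at M06-2X/def2-TZVP are -56.4 kcal/mol (the ethoxy member) and -58.8 kcal/mol (the trifluoromethoxy member): the trifluoromethoxy member is lower in reaction energy by 2.4 kcal/mol.

At ωB97M-V/def2-TZVP the ethoxy member shows a reaction energy of -59.2 kcal/mol, the trifluoromethoxy member one of -61.6 kcal/mol; the two differ by 2.4 kcal/mol, with the trifluoromethoxy member the lower.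

The difference, the trifluoromethoxy member's reaction energy less the ethoxy member's, is itself a reaction energy: that of a formal exchange, the trifluoromethoxy member's reaction run forwards and the ethoxy member's run backwards.

On going from M06-2X/def2-TZVP to ωB97M-V/def2-TZVP the reaction energy of the ethoxy member shifts by -2.8 kcal/mol, the one of the trifluoromethoxy member by -2.8 kcal/mol; the difference is -2.4 kcal/mol both times: unchanged to the tenth.

For 263 counted pairs from 257 reactions of the class, one reaction energy shifts by 3.2 kcal/mol and a pair's difference by 0.3 kcal/mol (median sizes); in eight pairs out of ten the difference changes by 0.6 kcal/mol at most; a lower member is named at M06-2X/def2-TZVP in 212 pairs; at ωB97M-V/def2-TZVP that member stays lower in 202, gives way in none, and the call is too close in 10; the pairs counted for the class include this pair.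

If a further pair from the class is to be judged, carry the difference at M06-2X/def2-TZVP over unchanged; eight times out of ten the difference at ωB97M-V/def2-TZVP lies within 0.6 kcal/mol of that; the lower member stays the lower in 202 of 212 pairs that can be ranked; for a single reaction energy the median shift is 3.2 kcal/mol: at least twice a difference's 0.3 kcal/mol; the 0.6 kcal/mol reflects how the differences scatter, not how accurate either level is.

In this pair the difference is the same to the tenth at both settings, within the rule's 0.6 kcal/mol; and the trifluoromethoxy member keeps the lower reaction energy from M06-2X/def2-TZVP to ωB97M-V/def2-TZVP.

How often such an estimate holds was counted on some computed cases of the class; for further cases it may hold less often.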